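Student: What can I read off this reaction from its drawing, and how high is its barrier?

Tutor: Begin with the groups as they stand in `CC(=O)O[C:10]1=[C:7](C)[O:1][C:4](=[O:6])[C:2]1=[O:3]>>CC(=O)O[C:10]([C:7](C)=[O:1])=[C:2]=[O:3].[C-:4]#[O+:6]`. The acetoxy group sits on C10, joined through its ester oxygen. Next to it, C7 bears the methyl group and the ring oxygen O1. C10 and C7 share the one carbon-carbon double bond of the ring. Two carbonyl groups complete the reactant: C2 bears O3, and C4 bears O6.

As drawn, from left to right, this step is a loss of carbon monoxide from a furan-2,3-dione to an alpha-oxoketene.

Now walk round the reactant. Its ring has five members, four carbons and one oxygen. C10 is bonded to C2, C2 to C4, C4 to O1, O1 to C7, and C7 back to C10. C4 therefore has three neighbours: O6, the ring oxygen O1 and the ketone carbon C2. With O1 and O6 on it, C4 is the carbonyl carbon of an ester link inside the ring, while C2 is a ketone carbon between C4 and C10.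

Both bonds that break end at C4: O1-C4 breaks and C4-C2 breaks. The ring opens, and C4 leaves with O6 still attached, so one molecule becomes two. C4-O6 rises to a triple bond in `[C-:4]#[O+:6]`, drawn with a formal negative charge on C4 and a formal positive charge on O6. No bond between two separate atoms forms as drawn; the other changes lie in the order of bonds already there. O1-C7 rises to a double bond, C10-C7 drops to a single bond, and C2-C10 rises to a double bond. The C2-O3 double bond is drawn on both sides.

What is new in the open chain `CC(=O)O[C:10](=[C:2]=[O:3])[C:7](C)=[O:1]` is a ketone at C7, bearing the methyl group and O1, and a ketene unit in which C2 is doubly bonded to both C10 and O3. C10 keeps the acetoxy group.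

Counted from the reactant at its lowest located minimum; in this class one molecule passes through the saddle point; all at B3LYP-D3(BJ)/def2-SVP, geometries and harmonic frequencies too, as an ideal gas at 298.15 K and 1 atm. From electronic to Gibbs free energy a barrier adds three changes: zero-point energy, thermal enthalpy, and entropy times minus the temperature. 31.1 kcal/mol in electronic energy, 26.7 kcal/mol in free energy: a correction of -4.4 kcal/mol. One molecule keeps its translation and nearly all its rotation: the entropy term alone comes to -2.3 kcal/mol. In the 313 reactions counted for this class the median correction is -4.0 kcal/mol, four in five from -4.5 kcal/mol to -3.2 kcal/mol; here it lies inside that range. For a further reaction of the class: its electronic barrier less 4.0 kcal/mol, margin 0.8 kcal/mol: enough in at least four of five counted reactions. 31.1 kcal/mol less 4.0 kcal/mol leaves 27.1 kcal/mol; computed: 26.7 kcal/mol; the gap, 0.4 kcal/mol, lies inside the margin.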